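What sits on the reacting atoms can be read straight from the drawings. One molecule is `CC[C:2]#[N+:6][CH2-:3]`. Its chain runs from an ethyl group on C2, through a triple bond to the positively charged N6, and on to C3, a methylene end that carries the negative formal charge. The other molecule is `C[C:8](C1OCCO1)=[CH2:4]`. Its double bond joins C4, a bare methylene, to C8, which carries a methyl group and a dioxolane ring, attached through the ring carbon that lies between the two oxygens.

How can these two molecules combine? C2 and C3 each take one alkene carbon, and there are two ways to pair them. The names of the paths say which alkene carbon the ethyl-bearing C2 meets. On the substituted carbon at unsubstituted carbon path, C2-C4 forms and C3-C8 forms: `CC[C:2]#[N+:6][CH2-:3].C[C:8](C1OCCO1)=[CH2:4]>>CC[C:2]1=[N:6][CH2:3][C@@:8](C)(C2OCCO2)[CH2:4]1`. On the substituted carbon at substituted carbon path, C2-C8 forms and C3-C4 forms: `CC[C:2]#[N+:6][CH2-:3].C[C:8](C1OCCO1)=[CH2:4]>>CC[C:2]1=[N:6][CH2:3][CH2:4][C@@:8]1(C)C1OCCO1`. Both products are five-membered cyclic imines, and C4-C8 drops to a single bond and C2-N6 to a double bond on both paths. In one product C8 is bonded to C3, and in the other it is bonded to the ethyl-bearing C2.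

Which pairing should have the lower barrier? The forecaster reasoned that C2 would carry the nucleophilic reactivity and would attack the bare methylene C4. It reasoned that partial positive or radical character would then rest on C8, where the methyl group and the oxygen-bearing carbon could stabilize it, but it was mistaken about the positive charge, since nucleophilic attack on C4 would leave C8 partly negative, and the oxygen-bearing carbon is inductively withdrawing. The forecaster thought that the small methylene end C3 would then close onto C8 as the cheaper way to build the quaternary centre. The other pairing should press the ethyl-bearing C2 against the methyl group and the acetal ring, and, on the same mistaken premise, it should leave the partial charge on C4 with nothing to stabilize it. The forecaster expected that the substituted carbon at unsubstituted carbon path would have the lower barrier, and that the gap would be a moderate one.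

The level is ωB97M-V/def2-TZVP//B3LYP-D3(BJ)/def2-SVP in the gas phase, the energies are given in electronic energy and a barrier is counted from the separated molecules, unless something else is named. The blind forecast that the substituted carbon at unsubstituted carbon path would have the lower barrier does not hold: the barrier in electronic energy above the separated molecules at ωB97M-V/def2-TZVP//B3LYP-D3(BJ)/def2-SVP in the gas phase on the substituted carbon at unsubstituted carbon path, 6.0 kcal/mol, is higher than that on the substituted carbon at substituted carbon path, 4.8 kcal/mol. As to the size of the gap, the blind forecast of 3.5 kcal/mol for the gap by which the substituted carbon at unsubstituted carbon path would lie below the other, both barriers taken in electronic energy above the separated molecules at ωB97M-V/def2-TZVP//B3LYP-D3(BJ)/def2-SVP in the gas phase, came out 4.7 kcal/mol too large.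

What do the two transition states look like? The bond orders are of Wiberg's kind, in the IAO basis and the charges are IAO charges, at B3LYP-D3(BJ)/def2-SVP. C2-C4 at the transition state of the substituted carbon at unsubstituted carbon path, 2.42 Å, is shorter than C3-C8, 2.56 Å, and at the transition state of the substituted carbon at unsubstituted carbon path, C2-C4 and C3-C8 are about equally far along. C2-C8 at the transition state of the substituted carbon at substituted carbon path, 2.45 Å, is shorter than C3-C4, 2.52 Å, and C3-C4 and C2-C8 are about equally far along at the transition state of the substituted carbon at substituted carbon path. The transition state is early in both paths.

Where does that leave the two paths? Between them, the barrier in electronic energy above the separated molecules at ωB97M-V/def2-TZVP//B3LYP-D3(BJ)/def2-SVP in the gas phase of the substituted carbon at unsubstituted carbon path lies 1.2 kcal/mol above that of the substituted carbon at substituted carbon path. The substituted carbon at substituted carbon path is favoured over the substituted carbon at unsubstituted carbon path, of the paths computed.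

How do the two products compare? The reaction energy in electronic energy between the separate, relaxed molecules of the two sides at ωB97M-V/def2-TZVP//B3LYP-D3(BJ)/def2-SVP in the gas phase on the substituted carbon at substituted carbon path, -78.6 kcal/mol, and that on the substituted carbon at unsubstituted carbon path, -79.3 kcal/mol, are about the same.

How far does the gap hang on the method? The barrier in electronic energy above the separated molecules at B3LYP-D3(BJ)/def2-SVP in the gas phase on the substituted carbon at substituted carbon path, 1.4 kcal/mol, is lower than that on the substituted carbon at unsubstituted carbon path, 2.7 kcal/mol.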